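`N#Cc1ccc([CH2:1]/[CH:3]=[CH:5]\[CH:8]=[CH2:2])cc1`

H1-C2 is the bond to be made and H1-C1 the bond to be broken in `N#Cc1ccc([CH2:1]/[CH:3]=[CH:5]\[CH:8]=[CH2:2])cc1>>N#Cc1ccc(/[CH:1]=[CH:3]/[CH:5]=[CH:8]\[CH3:2])cc1`. As drawn, from left to right, this step is a [1,5]-sigmatropic hydrogen shift.

What is the reactant? It is a benzene ring with a cyano group para to an open chain of five carbons. The chain runs C1, C3, C5, C8, C2. C3 and C5 share a double bond, with C1 and C8 cis across it as drawn. C8 and C2 share a second double bond, and a single bond, C5-C8, joins the two double bonds.

What sits at the two carbons that exchange H1? C1 is a methylene carbon: it bears H1, a second hydrogen, the benzene ring and C3. C2 is a methylene end: it bears two hydrogens and C8. The three carbons between them, C3, C5 and C8, bear one hydrogen each and no other group.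

Which bonds change beyond the two at H1? C1-C3 rises to a double bond. C5-C8 rises to a double bond. C3-C5 drops to a single bond. C8-C2 drops to a single bond. The ring and the cyano group hold none of the bonds that change.

What is new in the product? C2 is now a methyl group, with the former H1 as its third hydrogen, and C1 bears one hydrogen. The ring and C5 stand trans across the new double bond C1-C3, and C3 and C2 stand cis across the new double bond C5-C8.

On geometries from B3LYP-D3(BJ)/def2-SVP throughout: electronic energies in the gas phase, with barriers from the reactant at its lowest located minimum. From B3LYP-D3(BJ)/def2-SVP to B3LYP-D3(BJ)/def2-TZVP this step's barrier goes from 30.8 kcal/mol to 32.4 kcal/mol: by +1.6 kcal/mol. In its class, 502 steps computed alike, the same change comes to +1.4 kcal/mol in the median and to between +0.7 kcal/mol and +1.9 kcal/mol in eight of ten: this step lies inside that span. Add the class's median to a barrier at B3LYP-D3(BJ)/def2-SVP: in eight of ten or more of these steps the sum lay within 0.7 kcal/mol of the barrier at B3LYP-D3(BJ)/def2-TZVP; on a next step of the class allow for as much. On this step itself 30.8 kcal/mol with the median added gives 32.2 kcal/mol, 0.2 kcal/mol from the 32.4 kcal/mol at B3LYP-D3(BJ)/def2-TZVP: within that allowance.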